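A: The drawn structures come first: `O(C1C(=O)C(OC)=CC(CCc2ccc(O)c(c2)OC)([OH:4])C=1)C.c1[n+:3](ccc(c1)N1CCCC1)[C:8](C(C)C)=O.[O-:7]C(=O)C>>C1C(CCc2cc(c(cc2)O)OC)(C=C(C(=O)C=1OC)OC)[O:4][C:8](C(C)C)=O.[OH:7]C(=O)C.c1(N2CCCC2)cc[n:3]cc1`.

B: What can be read off them?

A: The substrate has a ring carbon bearing the hydroxyl group, with H4 on O4, and that same carbon also bears the side chain. The isobutyryl pyrrolidinopyridinium has its carbonyl carbon C8 bonded to the ring nitrogen N3, which carries the formal positive charge. The acetate carries the formal negative charge, and O7 is one of its oxygens.

B: And across the arrow?

A: O4-C8 forms, H4-O7 forms, C8-N3 breaks and O4-H4 breaks. N3 carries no charge in the product ring.

The step is an acyl transfer from an acyl pyridinium ion to an alcohol, with a carboxylate taking the proton.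

B: What would somebody reason from this alone?

A: The forecaster saw the drawings, the bonds that change, the method and the questions, and no number. The forecaster expected O4 to attack C8 while the acetate removes H4. The forecaster reasoned that the proton transfer should be easy in the gas phase, with the acetate acting as a strong base. It expected the acetate to be held electrostatically against the cation, and that should raise the barrier.

B: What would oppose the attack?

A: The forecaster judged that the tertiary oxygen and the branched isopropyl group on C8 would oppose the forming bond. The forecaster thought that the pyrrolidino group would make C8 less electrophilic and N3 a poorer leaving group. The forecaster weighed these factors and concluded with one estimate of the barrier.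

B: And the shape of the transition state?

A: The forecaster pictured C8 as close to tetrahedral. It reasoned that a tetrahedral adduct bearing the cationic ring would expel it readily, so that the addition should be the demanding part. The forecaster expected O4-C8 to remain long. It expected C8-N3 to be stretched, since the ring should have started to leave.

B: Now the calculation. What is the barrier?

A: Values are gas-phase electronic energy, counted from the minimum on the reactant side; at the start of the path the molecules lie together as a single complex. The energies and geometries were produced by OrbMol v2 (a neural network potential). The potential was fitted to ωB97M-V with def2-TZVPD. A small network taught on related steps at the potential's target DFT level corrected the electronic energies. The climb comes out as a 12.6 kcal/mol barrier. The blind forecast of 13.0 kcal/mol for the barrier lies 0.4 kcal/mol over the calculated value. One arrangement and conformer of the partners was followed, and a lower one is not ruled out.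

B: And the energy of the reaction?

A: Next comes a -3.8 kcal/mol reaction energy from start to end of the path, where the products stay together as one complex.

B: Turn to the saddle point. What about the proton?

A: GFN2-xTB yielded the bond orders, of Wiberg's kind. The transition state carries a bond order of 0.23 for O4-H4 at the saddle and a bond order of 0.59 for H4-O7. For O4-H4, the reactant has O4-H4 at 1.00 Å at the path's reactant end, and the transition state shows O4-H4 measuring 1.37 Å in the transition state. For H4-O7, the product has H4-O7 at 0.98 Å at the path's end, and the transition state shows H4-O7 measuring 1.09 Å at the transition state.

B: And the bond to the attacking oxygen?

A: The optimised structure carries a bond order of 0.35 for O4-C8. The product has O4-C8 at 1.37 Å at the path's product end, and the transition state has an O4-C8 length of 1.95 Å at the saddle. The forecast of 1.80 Å for O4-C8 is 0.15 Å shorter than the calculated value.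

B: That leaves the bond to the ring nitrogen.

A: The transition state carries a bond order of 0.81 for C8-N3. The reactant has a C8-N3 separation of 1.47 Å at the path's reactant end, and the transition state has C8-N3 of length 1.53 Å at the transition state. The guess of 1.65 Å for C8-N3 is 0.12 Å longer than the calculated value. Electronic energies hold no zero-point energy, while a hydrogen moves in this step. At the end of this path the pyridine has left the carbon; a shallow tetrahedral adduct on the way is not ruled out at the reference level.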